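Which carbon of the triple bond in `FC(F)[C:2]#[CH:6]` ends up on the carbonyl carbon of `O=[C:7]=[C:5](F)F`? That is today's whole problem, and you can set it up from the drawings alone. Start with the ketene. C7 carries the oxygen and is double-bonded to C5, and C5 carries two fluorine atoms. Now the alkyne. C2 carries the difluoromethyl group, C6 carries a hydrogen, and the triple bond joins the two.

How can these molecules meet? Each carbon of the ketene's carbon-carbon double bond has to find one carbon of the triple bond, and there are two ways of pairing them. Two bonds form on each path, and each product holds a four-membered ring.

On the substituted carbon to carbonyl carbon path, C7-C2 forms and C5-C6 forms: `O=[C:7]=[C:5](F)F.FC(F)[C:2]#[CH:6]>>O=[C:7]1[C:5](F)(F)[CH:6]=[C:2]1C(F)F`. The product is `O=[C:7]1[C:2](C(F)F)=[CH:6][C:5]1(F)F`, with the difluoromethyl group on the ring carbon next to the carbonyl. On the unsubstituted carbon to carbonyl carbon path the pairing swaps, and C7-C6 forms and C5-C2 forms: `O=[C:7]=[C:5](F)F.FC(F)[C:2]#[CH:6]>>O=[C:7]1[C:5](F)(F)[C:2](C(F)F)=[CH:6]1`. That product is `O=[C:7]1[CH:6]=[C:2](C(F)F)[C:5]1(F)F`, where the difluoromethyl group stands on the ring carbon next to the one with the two fluorines. What do the paths share? On each, C5-C7 drops to a single bond, and the triple bond of the alkyne becomes the double bond of the ring.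

So three things are open. How far has each new bond come at each transition state? How high is each barrier? And do the two products differ in energy?

You need one definition for the bonds: by bond order is meant the Wiberg bond order in the IAO basis, at B3LYP-D3(BJ)/def2-SVP. Now walk the substituted carbon to carbonyl carbon path up to its saddle point. The optimised structure has C5-C6 at 2.81 Å and C7-C2 at 1.96 Å at the transition state of the substituted carbon to carbonyl carbon path. And in terms of bond order? C7-C2 stands at 34% of its change in bond order, and C5-C6 stands at 11% of its change in bond order.

Turn to the unsubstituted carbon to carbonyl carbon path and take the same walk. Its saddle point has C5-C2 at 2.76 Å and C7-C6 at 1.94 Å at the transition state of the unsubstituted carbon to carbonyl carbon path. And the bond orders here? C7-C6 stands at 36% of its change in bond order, and C5-C2 stands at 11% of its change in bond order. Where do these two structures sit along their paths? The transition state is early in both paths.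

How high, then, are the barriers? Both paths start from the same two molecules. The level is ωB97M-V/def2-TZVP//B3LYP-D3(BJ)/def2-SVP in the gas phase, the energies are given in electronic energy and a barrier is counted from the separated molecules, unless something else is named. In the calculation, going from the substituted carbon to carbonyl carbon path to the unsubstituted carbon to carbonyl carbon path raises the barrier in electronic energy above the separated molecules at ωB97M-V/def2-TZVP//B3LYP-D3(BJ)/def2-SVP in the gas phase by 1.3 kcal/mol, from 10.8 kcal/mol to 12.1 kcal/mol. With that gap in hand, the substituted carbon to carbonyl carbon path is favoured over the unsubstituted carbon to carbonyl carbon path, of the paths computed.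

What tells the two transition states apart? Look at the pair of new bonds on each path, one path at a time. C7-C2 and C7-C6 both end on C7, the carbonyl carbon. C5-C6 and C5-C2 both end on C5, the carbon with the two fluorines. Which bond of each pair has come further? At the transition state of the substituted carbon to carbonyl carbon path, C7-C2 is further along than C5-C6. In ångström, C5-C6 at the transition state of the substituted carbon to carbonyl carbon path, 2.81 Å, is longer than C7-C2, 1.96 Å. Over on the other path, C7-C6 is further along than C5-C2 at the transition state of the unsubstituted carbon to carbonyl carbon path. The distances there are these: C7-C6 at the transition state of the unsubstituted carbon to carbonyl carbon path, 1.94 Å, is shorter than C5-C2, 2.76 Å.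

Now the products. Each has the carbonyl, the two fluorines on one ring carbon and a ring double bond, and they differ in where the difluoromethyl group stands. The reaction energy in electronic energy between the separate, relaxed molecules of the two sides at ωB97M-V/def2-TZVP//B3LYP-D3(BJ)/def2-SVP in the gas phase on the substituted carbon to carbonyl carbon path, -73.1 kcal/mol, and that on the unsubstituted carbon to carbonyl carbon path, -73.0 kcal/mol, are about the same.

How far does the gap in the barriers hang on the method? Here, the barrier in electronic energy above the separated molecules at B3LYP-D3(BJ)/def2-SVP in the gas phase on the substituted carbon to carbonyl carbon path, 5.6 kcal/mol, and that on the unsubstituted carbon to carbonyl carbon path, 6.4 kcal/mol, are about the same.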